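`C[CH:1]([CH:3]=O)[C:2](N)=[O:9]`

Let me start with what stays the same. Both reactants carry a primary amide on C2, a methyl group on C1, and a carbonyl carbon, C3, also bound to C1. In both, the amide oxygen O9 reaches across to C3. The C3-O9 bond forms. The bond from C1 to C3 breaks. C1-C2 rises to a double bond, and C2-O9 drops to a single bond. The reacting atoms C1, C2, O9 and C3 close a ring of four at the transition state. An acyl group moves from carbon to oxygen.

Now the one change. The hydrogen member is `C[CH:1]([CH:3]=O)[C:2](N)=[O:9]` and goes to `C/[CH:1]=[C:2](\N)[O:9][CH:3]=O`. The methyl member is `C[C:3](=O)[CH:1](C)[C:2](N)=[O:9]` and goes to `C[C:3](=O)[O:9]/[C:2](N)=[CH:1]/C`. The varied group sits on C3 itself. That atom takes on one bond and gives up another, so the change is right at the reacting centre.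

What is open? How high is each climb? How long are the two bonds at C3 at the saddle point? What charge does C3 carry there? Where does each step end?

I need an energy convention: unless something else is named, an energy here is an electronic energy at ωB97M-V/def2-TZVP on geometries from B3LYP-D3(BJ)/def2-SVP in the gas phase, and a barrier is counted from the minimum at the reactant end of the path. For the climb, the calculation gives that going from the hydrogen member to the methyl member raises the barrier in electronic energy above the minimum at the reactant end of the path at ωB97M-V/def2-TZVP//B3LYP-D3(BJ)/def2-SVP in the gas phase by 1.3 kcal/mol, from 53.3 kcal/mol to 54.6 kcal/mol.

Now the transition states. I go to the bond that C3 gives up. By the calculation, C1-C3 at the transition state of the hydrogen member, 2.11 Å, is shorter than C3-C1 at the transition state of the methyl member, 2.15 Å.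

Next, what sits on the atoms. A note on terms: the charges are IAO charges and the bond orders are of Wiberg's kind, in the IAO basis, at B3LYP-D3(BJ)/def2-SVP. The varied group is on C3, and I ask about that atom. The calculation finds that the charge on C3 at the transition state of the methyl member, 0.47 e, is more positive than that at the transition state of the hydrogen member, 0.34 e.

What about the forming bond and the other reacting atoms? In the calculation, the two members are about the same in the C3-O9 distance, the charge on C1 and the charge on O9, all at the transition state.

Where along the path does the saddle point lie? The calculation finds that the transition state is central in both members.

Where does each step end? According to the calculation, the reaction energy in electronic energy between the minima at the two ends of the path at ωB97M-V/def2-TZVP//B3LYP-D3(BJ)/def2-SVP in the gas phase for the hydrogen member, 17.3 kcal/mol, and that for the methyl member, 17.4 kcal/mol, are about the same.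

One more look, at the geometry's own level. There the calculation gives a 51.6 kcal/mol barrier in electronic energy above the minimum at the reactant end of the path at B3LYP-D3(BJ)/def2-SVP in the gas phase for the hydrogen member. Beside it stands a 52.9 kcal/mol barrier in electronic energy above the minimum at the reactant end of the path at B3LYP-D3(BJ)/def2-SVP in the gas phase for the methyl member.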